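Both reactions start from a nitrile sulfide and acrylamide, `[CH2:4]=[CH:5]C(N)=O`. In `Fc1ccccc1[C:6]#[N+:9][S-:1]` the carbon C6 of the dipole carries a 2-fluorophenyl group, and in `CCC[C:6]#[N+:9][S-:1]` the same carbon carries a propyl group. Nothing else differs. The varied group sits directly on a reacting atom: C6 forms a new bond to C5, the alkene carbon that bears the amide group, and the terminal sulfur S1 forms a new bond to the methylene end C4. C6-C5 and S1-C4 are the two bonds that form.

What should this one change do to the barrier? The forecaster pictured the filled orbital of the dipole feeding the empty orbital of the alkene. It reasoned that a propyl group would leave the dipole undisturbed as it bends toward the transition state. It thought that a 2-fluorophenyl group would conjugate with the linear dipole and that this delocalization would be partly given up on bending. The forecaster also expected the ortho fluorine to draw electron density out of the dipole. It concluded that the propyl member should have the lower barrier, and it guessed the size of the gap.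

Now the barrier. Barriers are counted from the separated molecules; unless something else is named they are given in electronic energy, in the gas phase, at ωB97M-V/def2-TZVP//B3LYP-D3(BJ)/def2-SVP. The blind forecast that the propyl member would have the lower barrier holds: the barrier in electronic energy above the separated molecules at ωB97M-V/def2-TZVP//B3LYP-D3(BJ)/def2-SVP in the gas phase for the propyl member, 2.7 kcal/mol, is lower than that for the 2-fluorophenyl member, 3.9 kcal/mol. The size of the gap: the blind forecast of 1.5 kcal/mol for the gap by which the propyl member would lie below the other, both barriers taken in electronic energy above the separated molecules at ωB97M-V/def2-TZVP//B3LYP-D3(BJ)/def2-SVP in the gas phase, came out 0.3 kcal/mol too large, which counts as a hit. Going from one member to the other, the barrier in electronic energy above the separated molecules at ωB97M-V/def2-TZVP//B3LYP-D3(BJ)/def2-SVP in the gas phase of the propyl member lies 1.2 kcal/mol below that of the 2-fluorophenyl member.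

What do the two transition states look like? Charges are IAO charges and bond orders are Wiberg bond orders in the IAO basis, at B3LYP-D3(BJ)/def2-SVP. In the calculation, the transition state is early in both members.

The varied group stands on C6. The question starts at C6-C5, the new bond on that carbon, and goes on to S1-C4. Across the pair, the two members are about the same in the share of its change in bond order that C6-C5 has made, the share of its change in bond order that S1-C4 has made, the charge on C6, the charge on C5 and the charge on C4, all at the transition state. Within the propyl member, at the transition state of the propyl member, S1-C4 and C6-C5 are about equally far along.

That leaves the sulfur, the atom at the other end of the dipole. For this atom, the charge on S1 at the transition state of the propyl member, 0.01 e, is more negative than that at the transition state of the 2-fluorophenyl member, 0.05 e.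

Where does the step end? Once the ring is closed, the reaction energy in electronic energy between the separate, relaxed molecules of the two sides at ωB97M-V/def2-TZVP//B3LYP-D3(BJ)/def2-SVP in the gas phase for the propyl member, -50.0 kcal/mol, is higher than that for the 2-fluorophenyl member, -51.5 kcal/mol.

The method that supplied the structures can be read beside the main one: the barrier in electronic energy above the separated molecules at B3LYP-D3(BJ)/def2-SVP in the gas phase for the propyl member, -2.0 kcal/mol, is lower than that for the 2-fluorophenyl member, 0.5 kcal/mol.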